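On the whiteboard we have a short open chain: an amino group on a formamidine carbon, whose imine nitrogen carries a methylene group bearing a hydroxyl group. The whole change as drawn is `[NH2:1]/[CH:6]=[N:7]\[CH2:4][OH:2]>>[H]/[N:1]=[CH:6]/[N:7]=[CH:4]\[OH:2].[H][H]`. Dihydrogen leaves the chain: H1-H4 forms, while C4-H4 and N1-H1 break. For the far side of the step, the product end of the path is one complex in which the product molecules lie side by side.

The Wiberg bond orders (IAO basis, at B3LYP-D3(BJ)/def2-SVP) of the bonds that change, each at the reactant end of the path, at the transition state and at the product end: H1-H4 0.00, 0.49, 0.99; C4-H4 0.92, 0.33, 0.00; N1-H1 0.91, 0.39, 0.00; C4-N7 1.01, 1.34, 1.59; C4-O2 0.98, 1.12, 1.28; C6-N7 1.81, 1.46, 1.20; N1-C6 1.15, 1.47, 1.75.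

The carbon-hydrogen bond C4-H4 sits on the carbon that holds the hydroxyl group, and H1-H4 joins the two hydrogens that leave; of the bonds that form or break, C4-H4, which breaks, has come furthest at the transition state, 64% of its change in bond order, and H1-H4, which forms, least, 49%. Over the bonds that form or break (H1-H4, C4-H4 and N1-H1), and not over those that only change their order, the synchronicity at the transition state comes to 0.93; at 1 all of them would have gone through the same share of their change in bond order.

In e, and once more in the order reactant end of the path, transition state, product end, the named atoms bear these IAO charges, at B3LYP-D3(BJ)/def2-SVP: H4 0.08, -0.09, 0.00; C4 0.06, 0.24, 0.28; N7 -0.36, -0.37, -0.39; C6 0.12, 0.13, 0.16; N1 -0.50, -0.50, -0.47; H1 0.26, 0.14, 0.00; O2 -0.54, -0.46, -0.44.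

H4 is the hydrogen that we drew on the hydroxyl-bearing carbon, at the opposite end of the chain from the amino group, and on the way to the transition state H4 has become more negative by 0.17 e: the largest such shift among the named atoms. Its neighbour C4 is bonded in the drawing to the oxygen O2 on one side and to the nitrogen N7 on the other, and the largest shift toward positive charge among the named atoms on the way to the transition state is C4's: 0.18 e. The Wiberg orders of an atom's own changing bonds, summed at the reactant end of the path, then at the transition state, then at the product end: H4 (H1-H4 and C4-H4): 0.92, 0.82, 0.99, with its lowest value at the transition state; C4 (C4-H4, C4-N7 and C4-O2): 2.91, 2.79, 2.87, with a value at the transition state that is neither its lowest nor its highest by as much as 0.10.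

For the departure of H1 and H4 from the two ends of the chain, our calculation yields a 51.8 kcal/mol barrier in electronic energy above the minimum at the reactant end of the path at ωB97M-V/def2-TZVP//B3LYP-D3(BJ)/def2-SVP in the gas phase.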